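Notes to self on one saddle point. In `Fc1ccccc1[C:8]#[N+:9][S-:4]` the carbon C8 carries a fluorophenyl ring, its fluorine on the ring carbon next to the point of attachment. N9 stands between C8 and S4, with the formal plus on N9 and the formal minus on S4. In `CO[C:3]#[C:1]C` the triple bond runs between C1 and C3: C3 carries the methoxy group and C1 the methyl group. The whole step as drawn: `Fc1ccccc1[C:8]#[N+:9][S-:4].CO[C:3]#[C:1]C>>CO[c:3]1[s:4][n:9][c:8](-c2ccccc2F)[c:1]1C`. The step drawn here, read from left to right, is a 1,3-dipolar cycloaddition of a nitrile sulfide to an alkyne. Two bonds form, C8-C1 and S4-C3, which puts the methoxy-bearing carbon on sulfur and the methyl-bearing carbon on the carbon with the fluorophenyl ring. The product `COc1snc(-c2ccccc2F)c1C` has a five-membered ring.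

The geometries come from one level: the saddle point and the minima on both sides were optimised at B3LYP-D3(BJ)/def2-SVP in gas phase. Every other level here is a single point on those structures. Open questions for later me: how high is the barrier at the level of the geometries, how far does that number differ at each other level, and what is the reaction energy at each?

What follows is electronic energy at B3LYP-D3(BJ)/def2-SVP in the gas phase wherever nothing else is named, with each barrier counted from the separated molecules. The saddle point of this step comes with a 10.4 kcal/mol barrier in electronic energy above the separated molecules at B3LYP-D3(BJ)/def2-SVP in the gas phase. Across the whole step the calculation has a reaction energy of -84.1 kcal/mol in electronic energy between the separate, relaxed molecules of the two sides at B3LYP-D3(BJ)/def2-SVP in the gas phase.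

Five other levels remain. I take the ones with the basis set of the geometries, then the others, one name at a time.

The name without its dispersion term is B3LYP/def2-SVP. Here the saddle point comes with a 19.2 kcal/mol barrier in electronic energy above the separated molecules at B3LYP/def2-SVP//B3LYP-D3(BJ)/def2-SVP in the gas phase. The whole step carries a reaction energy of -74.4 kcal/mol in electronic energy between the separate, relaxed molecules of the two sides at B3LYP/def2-SVP//B3LYP-D3(BJ)/def2-SVP in the gas phase. Going from B3LYP-D3(BJ)/def2-SVP to B3LYP/def2-SVP//B3LYP-D3(BJ)/def2-SVP, in electronic energy in the gas phase, raises the barrier, counted from the separated molecules, by 8.8 kcal/mol.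

Keeping that basis set, the next functional is PBE0-D3(BJ)/def2-SVP. This saddle point has a 10.2 kcal/mol barrier in electronic energy above the separated molecules at PBE0-D3(BJ)/def2-SVP//B3LYP-D3(BJ)/def2-SVP in the gas phase. For the whole step there is a reaction energy of -93.9 kcal/mol in electronic energy between the separate, relaxed molecules of the two sides at PBE0-D3(BJ)/def2-SVP//B3LYP-D3(BJ)/def2-SVP in the gas phase. Going from B3LYP-D3(BJ)/def2-SVP to PBE0-D3(BJ)/def2-SVP//B3LYP-D3(BJ)/def2-SVP, in electronic energy in the gas phase, moves the barrier, counted from the separated molecules, by 0.3 kcal/mol, which counts as about the same.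

Next comes a change of basis set alone: B3LYP-D3(BJ)/def2-TZVP. The calculation now has a 12.9 kcal/mol barrier in electronic energy above the separated molecules at B3LYP-D3(BJ)/def2-TZVP//B3LYP-D3(BJ)/def2-SVP in the gas phase. The step as a whole comes out with a reaction energy of -81.5 kcal/mol in electronic energy between the separate, relaxed molecules of the two sides at B3LYP-D3(BJ)/def2-TZVP//B3LYP-D3(BJ)/def2-SVP in the gas phase. Going from B3LYP-D3(BJ)/def2-SVP to B3LYP-D3(BJ)/def2-TZVP//B3LYP-D3(BJ)/def2-SVP, in electronic energy in the gas phase, raises the barrier, counted from the separated molecules, by 2.5 kcal/mol.

With that basis set and a new functional the level is M06-2X/def2-TZVP. The saddle point stands at a 15.8 kcal/mol barrier in electronic energy above the separated molecules at M06-2X/def2-TZVP//B3LYP-D3(BJ)/def2-SVP in the gas phase. Both sides of the step are separated by a reaction energy of -84.3 kcal/mol in electronic energy between the separate, relaxed molecules of the two sides at M06-2X/def2-TZVP//B3LYP-D3(BJ)/def2-SVP in the gas phase. Going from B3LYP-D3(BJ)/def2-SVP to M06-2X/def2-TZVP//B3LYP-D3(BJ)/def2-SVP, in electronic energy in the gas phase, raises the barrier, counted from the separated molecules, by 5.3 kcal/mol.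

Last on my list come a new functional and a new basis set at once, and the saddle point has a 15.5 kcal/mol barrier in electronic energy above the separated molecules at ωB97X-D/6-311+G(d,p)//B3LYP-D3(BJ)/def2-SVP in the gas phase. For the step as a whole I note a reaction energy of -86.8 kcal/mol in electronic energy between the separate, relaxed molecules of the two sides at ωB97X-D/6-311+G(d,p)//B3LYP-D3(BJ)/def2-SVP in the gas phase. Going from B3LYP-D3(BJ)/def2-SVP to ωB97X-D/6-311+G(d,p)//B3LYP-D3(BJ)/def2-SVP, in electronic energy in the gas phase, raises the barrier, counted from the separated molecules, by 5.1 kcal/mol.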